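`C[C:3](C)=[CH:10]C(F)F.CC(C)[C:2](=[O:8])[O:4][OH:5]>>C[C:3]1(C)[C@H:10](C(F)F)[O:5]1.CC(C)[C:2]([OH:8])=[O:4]`

`C[C:3](C)=[CH:10]C(F)(F)F.CC(C)[C:2](=[O:8])[O:4][OH:5]>>C[C:3]1(C)[C@H:10](C(F)(F)F)[O:5]1.CC(C)[C:2]([OH:8])=[O:4]`

Taken from left to right as drawn, the one reaction is an epoxidation of an alkene by a peracid (the Prilezhaev reaction) and so is the other.

The difluoromethyl member and the trifluoromethyl member share the same peracid on the left-hand side and the same carboxylic acid on the right-hand side. In the peracid, C2 carries a double bond to O8 and a single bond to O4, O4 is joined to O5, and O5 carries H5. Its partner on the left-hand side of each member is an alkene with a double bond between C3 and C10; C3 bears two methyl groups, and C10 bears one hydrogen and the group that varies. The right-hand side of each member holds an epoxide beside the acid. The epoxide has a three-membered ring of two carbons and one oxygen. Its ring atoms are C3, C10 and O5: C3-O5 and C10-O5 are new bonds, and O5 has left the peracid, as O5-O4 breaks. O5-H5 breaks as well, and H5-O8 forms. C3-C10 drops to a single bond, O4-C2 rises to a double bond, and C2-O8 drops to a single bond. The changed group is the one on C10: in the difluoromethyl member its carbon carries two fluorines and one hydrogen, and in the trifluoromethyl member three fluorines. On each side of both members this group stands directly on C10, an atom whose bonds change. On the left-hand side C10 is an alkene carbon, and on the right-hand side it is a ring carbon bonded to O5.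

Both reaction energies are defined alike: the difference between the separate, relaxed molecules of the two sides, with the left-hand side subtracted; what is compared throughout is the electronic reaction energy in the gas phase; reactants and products keep the structures optimised at B3LYP-D3(BJ)/def2-SVP, at whichever level their energy is computed; lower means more negative or less positive, and a lower member is named only where the two differ by more than 1.0 kcal/mol.

At B3LYP/def2-SVP, -49.9 kcal/mol is computed as the reaction energy of the difluoromethyl member, -48.5 kcal/mol as that of the trifluoromethyl member; the two differ by 1.4 kcal/mol, with the difluoromethyl member the lower.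

Taken at B3LYP-D3(BJ)/def2-SVP, the reaction energy is -50.1 kcal/mol in the difluoromethyl member's case and -48.6 kcal/mol in the trifluoromethyl member's; the difluoromethyl member's reaction energy is the lower of the two, by 1.5 kcal/mol.

Subtracting the difluoromethyl member's reaction energy from the trifluoromethyl member's gives the energy of a formal exchange: the trifluoromethyl member's reaction forwards, the difluoromethyl member's backwards.

From B3LYP/def2-SVP to B3LYP-D3(BJ)/def2-SVP, -0.2 kcal/mol is the shift of the difluoromethyl member's reaction energy and -0.1 kcal/mol that of the trifluoromethyl member's; the difference reads +1.4 kcal/mol at B3LYP/def2-SVP and +1.5 kcal/mol at B3LYP-D3(BJ)/def2-SVP and so changes by 0.1 kcal/mol.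

The count for this class covers 570 pairs built from 412 reactions: this change of level shifts a reaction energy by 0.1 kcal/mol and the difference within a pair by 0.1 kcal/mol, median sizes; in eight pairs out of ten the difference changes by at most 0.2 kcal/mol; of 315 pairs with a lower member at B3LYP/def2-SVP, that member is still the lower at B3LYP-D3(BJ)/def2-SVP in 309, the other one in none, and the call is too close in 6; this pair was itself counted.

For a pair of the class that was not counted, no correction is applied: the difference at B3LYP/def2-SVP is taken over at B3LYP-D3(BJ)/def2-SVP, and eight times out of ten that misses by 0.2 kcal/mol or less; of the 315 ranked pairs the ranking survives in 309; here the difference is no steadier than a single reaction energy, whose median shift is 0.1 kcal/mol against 0.1 kcal/mol; what is measured is the change of level, not the error of either level.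

This pair: a change of 0.1 kcal/mol in the difference, within the 0.2 kcal/mol that covers eight pairs in ten; at B3LYP/def2-SVP as at B3LYP-D3(BJ)/def2-SVP, the lower reaction energy belongs to the difluoromethyl member.

How often such an estimate holds was counted on some computed cases of the class; for further cases it may hold less often.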